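A: What happens to the bonds in this reaction, `CC(C)/[CH:6]=[S+:3]/[O-:8].COC(=O)O[CH:9]=[CH2:7]>>COC(=O)O[C@@H:9]1[C@@H:6](C(C)C)[S:3][O:8][CH2:7]1`, and how high is the climb on the way?

B: Start with the bonds that have to be made. Two bonds form: C6-C9 forms and O8-C7 forms. None of the bonds as drawn has to be broken outright; C6-S3 drops to a single bond, and C9-C7 drops to a single bond.

Now take the partners one at a time. The sulfine is `CC(C)/[CH:6]=[S+:3]/[O-:8]`. Here C6 carries an isopropyl group and a hydrogen and is doubly bonded to S3, which bears a formal positive charge, and S3 is joined to O8, which bears a formal negative charge. The alkene is `COC(=O)O[CH:9]=[CH2:7]`. Its double bond joins C9 and C7; C9 carries the methoxycarbonyloxy group, and C7 is a methylene end. The product is `COC(=O)O[C@@H:9]1[C@@H:6](C(C)C)[S:3][O:8][CH2:7]1`. Read around its ring of five atoms: C9 is bonded to C6, C6 to S3, S3 to O8, O8 to C7, and C7 back to C9. The isopropyl group stays on C6, the methoxycarbonyloxy group stays on C9, and the formal charges are gone. So each end of the sulfine's three-atom unit takes one end of the alkene: C6 goes to C9, and O8 goes to C7. The transition state of this step is exo, with the methoxycarbonyloxy group as the reference group.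

The step drawn here, read from left to right, is a 1,3-dipolar cycloaddition of a sulfine (a thiocarbonyl oxide) to an alkene. This sulfine has two forms, and this step starts from the one with the larger group on carbon across from the oxygen; its barrier and reaction energy count from that form alone.

Now follow the path. For the energies, here the level is B3LYP-D3(BJ)/def2-SVP in the gas phase, energies are told in electronic energy and a barrier is measured from the complex of the two partners, save where something else is named. For the bonds, charges are IAO charges and bond orders are Wiberg bond orders in the IAO basis. Keep your eye on the atoms that must meet, C6 with C9 and O8 with C7. 24% of the way along the stretch of the path in which the bonds change, the electronic energy at B3LYP-D3(BJ)/def2-SVP in the gas phase lies 13.4 kcal/mol above the complex of the two partners; C6-C9 measures 2.50 Å (bond order 0.12), O8-C7 measures 2.32 Å (0.14).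

Where does the transition state lie? The transition state is reached at 48% of the stretch of the path in which the bonds change. How high is it? The calculation gives a barrier that comes to 18.9 kcal/mol in electronic energy above the complex of the two partners at B3LYP-D3(BJ)/def2-SVP in the gas phase. Right beside it stands a barrier that comes to 27.6 kcal/mol in electronic energy above the complex of the two partners at ωB97M-V/def2-TZVP//B3LYP-D3(BJ)/def2-SVP in the gas phase.

How far have the two forming bonds come at that point? The two forming bonds have made 38% of their change in bond order at the transition state, on average: by that measure (under 40% early, over 60% late) it is early; where it lies on the way, in per cent of the stretch, is another measure. Do C6-C9 and O8-C7 change together or one after the other? Along the path O8-C7 and C6-C9 change together. O8-C7 and C6-C9 are about equally far along at the transition state. The path runs in one stage.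

Return to C6-C9 and O8-C7. 96% of the way along the stretch of the path in which the bonds change, the electronic energy at B3LYP-D3(BJ)/def2-SVP in the gas phase lies 19.1 kcal/mol below the complex of the two partners; C6-C9 measures 1.75 Å (bond order 0.91), O8-C7 measures 1.55 Å (0.91). From the point at 96% of that stretch the energy has 16.8 kcal/mol yet to fall to the minimum at the product end of the path. The calculation puts the whole step at a reaction energy that comes to -35.9 kcal/mol in electronic energy between the minima at the two ends of the path at B3LYP-D3(BJ)/def2-SVP in the gas phase. Oxidised sulfur needs a larger basis than def2-SVP. This step's reaction energy is better taken from ωB97M-V/def2-TZVP, which on the same geometries gives -31.3 kcal/mol.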